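Bonds to make and break in `Cc1ccc(/[N:7]=[CH:4]/[O:2][c:6]2ccccc2)cc1>>Cc1ccc([N:7]([CH:4]=[O:2])[c:6]2ccccc2)cc1`: C6-N7 forms and C6-O2 breaks. The step drawn here, read from left to right, is a Chapman rearrangement.

Left side first. The reactant is an aryl imidate. Its reacting atoms form a chain in the order C6, O2, C4, N7: C6 is the ring carbon of the phenyl group that holds O2, O2 is single-bonded to C4, and C4 is double-bonded to N7. C4 carries one hydrogen, and its other neighbours are O2 and N7. N7 carries the para-tolyl group, so in the reactant it has two neighbours, C4 and the tolyl ring carbon, and no hydrogen.

Right side. The product is a formamide with two aryl groups on its nitrogen. N7 has three neighbours here: C4, C6 and the same tolyl ring carbon. C4 and O2 make up a formyl group, with the same hydrogen still on C4. O2 has C4 as its one neighbour and holds no aryl group.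

So the whole change is the phenyl group shifting from O2 to N7, attached through the same ring carbon, C6. O2 and N7 are both bonded to C4 in the reactant, so C6 passes between two atoms that share one neighbour. In the same step, O2-C4 rises to a double bond and C4-N7 drops to a single bond. That makes four bonds to keep track of: one forms, one breaks, and two change order.

Everything else stays put. The methyl group sits on the tolyl ring, para to the carbon bonded to N7, on both sides of the arrow. The phenyl ring has no substituent, and the ring carbons on either side of C6 carry hydrogen. The ring carbons next to the tolyl carbon bonded to N7 carry hydrogen as well. One neutral molecule goes in and one neutral molecule comes out, with no formal charges drawn on either side, and the two are isomers.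

At B3LYP-D3(BJ)/def2-SVP in the gas phase: electronic energies, counted from the minimum at the reactant end of the path; a bond's progress is the share made of its change in Wiberg bond order between the path's two ends. 44.5 kcal/mol up to the saddle point, -18.0 kcal/mol from end to end of the path. The saddle point has C6-N7 at 1.92 Å (bond order 0.46) and C6-O2 at 1.81 Å (bond order 0.50). The 111 steps of its class, computed alike, have a median of 46% for how far the two forming and breaking bonds have come at the saddle point, and eight of ten lie between 45% and 47%; here it is 47% on the mean: this step lies at the upper edge of that span, within a point of its end. Up to a reaction energy of -18.7 kcal/mol, their median, these steps make up the more downhill half, with saddle points at a median of 46%; the other half at 46%: within a point of each other: in this class the two halves do not part; this step is of the less downhill half. The 116 classes computed alike, cut in three by their median reaction energies: in the most downhill third (-107.7 kcal/mol to -31.9 kcal/mol) the classes' saddle points lie at a median of 27%, in the middle third at 40%, in the third at the uphill end (-6.0 kcal/mol to +37.8 kcal/mol) at 51%; this step's class, at -18.7 kcal/mol, is of the middle third; for related steps textbooks know this direction, the more downhill the earlier the saddle point, as the Hammond postulate. Within one point of the median of this step's class: there lie eight of ten or more of its steps, and so much a next step of the class has to allow for.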